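What sits on the reacting atoms? You can read that straight off the drawing: `C1C[N+:6]([O-:8])=[CH:9]C1.CO[C:5](C)=[CH2:1]>>CO[C@@:5]1(C)[O:8][N:6]2CCC[C@H:9]2[CH2:1]1`. On the alkene, C5 carries a methoxy group and a methyl group, while C1 is a bare methylene end. In the other molecule, a five-membered ring, C9 bears one hydrogen and one ring carbon. Its neighbour N6 holds the formal positive charge, and O8 on N6 holds the formal negative one.

As drawn, from left to right, this step is a 1,3-dipolar cycloaddition of a nitrone to an alkene.

Which bonds must change? Two bonds form, C9-C1 and O8-C5. C9-N6 drops to a single bond, and C1-C5 drops to a single bond as well. At the saddle point the reacting atoms form a ring of five atoms, and the transition state is exo. Endo and exo go by the alkene's methyl group here, and not by its ether group.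

Where were the structures found? The saddle point and the minima on both sides were optimised at B3LYP-D3(BJ)/def2-SVP, and every other level you meet today is a single point on those structures. So you have two open questions: how high is the barrier, and how far does the number differ from level to level?

Let us fix the convention: unless something else is named, barriers are counted from the separated molecules and given in electronic energy, in the gas phase, at B3LYP-D3(BJ)/def2-SVP. At the geometry's own level, the calculation gives an 8.1 kcal/mol barrier above the separated molecules, in electronic energy at B3LYP-D3(BJ)/def2-SVP in the gas phase. For the step as a whole, you get a -31.7 kcal/mol reaction energy between the separate, relaxed molecules of the two sides, in electronic energy at B3LYP-D3(BJ)/def2-SVP in the gas phase.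

Which level comes next? Change the basis set alone. Here the saddle point stands at an 8.3 kcal/mol barrier above the separated molecules, in electronic energy at B3LYP-D3(BJ)/6-31G(d)//B3LYP-D3(BJ)/def2-SVP in the gas phase. The two sides of the step are separated by a -33.2 kcal/mol reaction energy between the separate, relaxed molecules of the two sides, in electronic energy at B3LYP-D3(BJ)/6-31G(d)//B3LYP-D3(BJ)/def2-SVP in the gas phase. Set against B3LYP-D3(BJ)/def2-SVP, B3LYP-D3(BJ)/6-31G(d)//B3LYP-D3(BJ)/def2-SVP moves the barrier, counted from the separated molecules, by 0.2 kcal/mol: the two values count as about the same; both barriers are in electronic energy in the gas phase.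

Now stay on that basis set for one more single point. It gives a 16.8 kcal/mol barrier above the separated molecules, in electronic energy at B3LYP/6-31G(d)//B3LYP-D3(BJ)/def2-SVP in the gas phase. For the two sides, you read a -25.2 kcal/mol reaction energy between the separate, relaxed molecules of the two sides, in electronic energy at B3LYP/6-31G(d)//B3LYP-D3(BJ)/def2-SVP in the gas phase. Set against B3LYP-D3(BJ)/def2-SVP, B3LYP/6-31G(d)//B3LYP-D3(BJ)/def2-SVP raises the barrier, counted from the separated molecules, by 8.7 kcal/mol; both barriers are in electronic energy in the gas phase.

What about other functionals? Return to the first basis set. The calculation there finds a 7.3 kcal/mol barrier above the separated molecules, in electronic energy at PBE0-D3(BJ)/def2-SVP//B3LYP-D3(BJ)/def2-SVP in the gas phase. The step itself comes out with a -38.2 kcal/mol reaction energy between the separate, relaxed molecules of the two sides, in electronic energy at PBE0-D3(BJ)/def2-SVP//B3LYP-D3(BJ)/def2-SVP in the gas phase. Set against B3LYP-D3(BJ)/def2-SVP, PBE0-D3(BJ)/def2-SVP//B3LYP-D3(BJ)/def2-SVP moves the barrier, counted from the separated molecules, by 0.8 kcal/mol: the two values count as about the same; both barriers are in electronic energy in the gas phase.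

Then comes one further functional on that same basis set. You now have a 10.4 kcal/mol barrier above the separated molecules, in electronic energy at ωB97X-D/def2-SVP//B3LYP-D3(BJ)/def2-SVP in the gas phase. Beside it stands a -38.7 kcal/mol reaction energy between the separate, relaxed molecules of the two sides, in electronic energy at ωB97X-D/def2-SVP//B3LYP-D3(BJ)/def2-SVP in the gas phase. Set against B3LYP-D3(BJ)/def2-SVP, ωB97X-D/def2-SVP//B3LYP-D3(BJ)/def2-SVP raises the barrier, counted from the separated molecules, by 2.3 kcal/mol; both barriers are in electronic energy in the gas phase.

And the last one? A new functional and a new basis set come in here. The same structures yield a 12.7 kcal/mol barrier above the separated molecules, in electronic energy at M06-2X/6-311+G(d,p)//B3LYP-D3(BJ)/def2-SVP in the gas phase. For the step as a whole, you find a -36.6 kcal/mol reaction energy between the separate, relaxed molecules of the two sides, in electronic energy at M06-2X/6-311+G(d,p)//B3LYP-D3(BJ)/def2-SVP in the gas phase. Set against B3LYP-D3(BJ)/def2-SVP, M06-2X/6-311+G(d,p)//B3LYP-D3(BJ)/def2-SVP raises the barrier, counted from the separated molecules, by 4.6 kcal/mol; both barriers are in electronic energy in the gas phase.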